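How far does the barrier of this step differ from one level of theory to another?

Let us begin with the ring of atoms in which the bonds change, and for that we need the reaction as drawn: `C[N+:6](=[CH2:2])[CH2-:9].CC(C)(C)[C:4]#[C:7]C>>CC(C)(C)[C:4]1=[C:7](C)[CH2:2][N:6](C)[CH2:9]1`. At the saddle point the reacting atoms form a ring of five atoms: C2, N6 and C9 from `[CH2:2]=[N+:6]([CH2-:9])C`, and C4 and C7 from `C[C:7]#[C:4]C(C)(C)C`. Look at each partner in turn. In the ylide, N6 carries a methyl group and a formal positive charge and is double-bonded to C2, while C9 bears the formal negative charge. In the alkyne, C4 carries the tert-butyl group, C7 carries a methyl group, and a triple bond joins them. Two bonds form: C2-C7 and C9-C4. C2-N6 drops to a single bond, and C7-C4 is drawn as a double bond in the product, `CC1=C(C(C)(C)C)CN(C)C1`. As drawn, from left to right, this step is a 1,3-dipolar cycloaddition of an azomethine ylide to an alkyne.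

Now to your question. The saddle point and the minima on both sides were optimised at B3LYP-D3(BJ)/def2-SVP, and each of the other levels is a single point on those geometries. How high is the barrier at the geometry's own level? What does each other level give for this same saddle point? And what does each give for the reaction energy? The setting, unless another is named: electronic energy, B3LYP-D3(BJ)/def2-SVP, the gas phase, with a barrier measured from the complex of the two partners. For this saddle point the calculation yields a barrier of 6.6 kcal/mol above the complex of the two partners, in electronic energy at B3LYP-D3(BJ)/def2-SVP in the gas phase. The next level is the same one with the dispersion term removed. That single point comes out with a barrier of 9.8 kcal/mol above the complex of the two partners, in electronic energy at B3LYP/def2-SVP//B3LYP-D3(BJ)/def2-SVP in the gas phase. Another functional on the same basis set is next. Here we find a barrier of 5.7 kcal/mol above the complex of the two partners, in electronic energy at PBE0-D3(BJ)/def2-SVP//B3LYP-D3(BJ)/def2-SVP in the gas phase. Two levels with other basis sets remain. The first of them brings a barrier of 6.9 kcal/mol above the complex of the two partners, in electronic energy at M06-2X/6-311+G(d,p)//B3LYP-D3(BJ)/def2-SVP in the gas phase. The second brings a barrier of 7.3 kcal/mol above the complex of the two partners, in electronic energy at ωB97M-V/def2-TZVP//B3LYP-D3(BJ)/def2-SVP in the gas phase.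

Now the reaction energies, with the levels in the same order. The step starts out with a reaction energy that comes to -70.6 kcal/mol between the minima at the two ends of the path, in electronic energy at B3LYP-D3(BJ)/def2-SVP in the gas phase. Next stands a reaction energy that comes to -66.6 kcal/mol between the minima at the two ends of the path, in electronic energy at B3LYP/def2-SVP//B3LYP-D3(BJ)/def2-SVP in the gas phase. Then comes a reaction energy that comes to -80.9 kcal/mol between the minima at the two ends of the path, in electronic energy at PBE0-D3(BJ)/def2-SVP//B3LYP-D3(BJ)/def2-SVP in the gas phase. The fourth entry is a reaction energy that comes to -72.2 kcal/mol between the minima at the two ends of the path, in electronic energy at M06-2X/6-311+G(d,p)//B3LYP-D3(BJ)/def2-SVP in the gas phase. The fifth is a reaction energy that comes to -75.3 kcal/mol between the minima at the two ends of the path, in electronic energy at ωB97M-V/def2-TZVP//B3LYP-D3(BJ)/def2-SVP in the gas phase.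

Now set each barrier beside the one at the geometry's own level, again in the same order. Start with the dispersion term. At B3LYP-D3(BJ)/def2-SVP, in electronic energy, the D3(BJ) dispersion term lowers the barrier, counted from the complex of the two partners, by 3.2 kcal/mol. Turning to the single point with the other functional on the same basis set, in electronic energy in the gas phase, the change from B3LYP-D3(BJ)/def2-SVP to PBE0-D3(BJ)/def2-SVP//B3LYP-D3(BJ)/def2-SVP moves the barrier, counted from the complex of the two partners, by 0.9 kcal/mol: the two values count as about the same. The two levels with other basis sets remain. For the first of them, in electronic energy in the gas phase, the change from B3LYP-D3(BJ)/def2-SVP to M06-2X/6-311+G(d,p)//B3LYP-D3(BJ)/def2-SVP moves the barrier, counted from the complex of the two partners, by 0.3 kcal/mol: the two values count as about the same. For the second, in electronic energy in the gas phase, the change from B3LYP-D3(BJ)/def2-SVP to ωB97M-V/def2-TZVP//B3LYP-D3(BJ)/def2-SVP moves the barrier, counted from the complex of the two partners, by 0.7 kcal/mol: the two values count as about the same.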